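The ring of atoms in which the bonds change has six members at the saddle point, and the reaction as drawn labels them: `Cl[C:7]1=[CH:8]C[CH:5]=[CH:1]1.N#C[C:6]#[C:9]C#N>>N#C[C:6]1=[C:9](C#N)[C@H:5]2C[C@@H:8]1[C:7](Cl)=[CH:1]2`. The step drawn here, read from left to right, is a Diels-Alder reaction with an alkyne as the dienophile.

The diene `Cl[C:7]1=[CH:8]C[CH:5]=[CH:1]1` is a cyclopentadiene that carries one chlorine. Its five ring carbons are C7, C8, C5, C1 and one unlabelled methylene carbon. The drawn double bonds are C8-C7 and C1-C5, and the single bond C7-C1 links them. C8 and C5 are the two ends of the diene: each bears one hydrogen, and each is bonded to the methylene carbon. The chlorine stands on C7, an inner carbon of the diene, and the other inner carbon, C1, bears one hydrogen.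

The dienophile `N#C[C:6]#[C:9]C#N` is dicyanoacetylene. Its triple bond C6-C9 has one cyano group on C6 and one on C9, and neither carbon bears hydrogen.

Two bonds form, and both link the two molecules: the new bond C8-C6 joins one end of the diene to one alkyne carbon, and the new bond C5-C9 joins the other end to the other alkyne carbon. Four bonds change their order in the same step. C7-C1 rises to a double bond. C8-C7 drops to a single bond, and so does C1-C5. C6-C9, a triple bond as drawn, is a double bond in the product. No bond to the chlorine and no bond within a cyano group changes.

What is new in the product `N#C[C:6]1=[C:9](C#N)[C@@H:5]2[CH:1]=[C:7](Cl)[C@H:8]1C2` is a bridged bicyclic skeleton: the methylene carbon now bridges C5 and C8, and each of these two carbons has four single bonds, one of them to hydrogen.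

In this class two molecules meet at the saddle point; level, geometries and harmonic frequencies: B3LYP-D3(BJ)/def2-SVP, gas phase; both barriers count from the separated molecules. Vibrations keep half a quantum each even at absolute zero: the zero-point energy; its change on the way to the saddle point goes into the barrier. 7.2 kcal/mol in electronic energy, 8.4 kcal/mol with zero-point energy: a correction of +1.2 kcal/mol. Four in five of 78 counted reactions of the class show a correction from +0.6 kcal/mol to +1.2 kcal/mol, median +1.0 kcal/mol. For a further reaction of the class: its electronic barrier plus 1.0 kcal/mol, margin 0.4 kcal/mol: enough in at least four of five counted reactions. Here: 8.2 kcal/mol by the sum, 8.4 kcal/mol by the calculation: 0.2 kcal/mol apart, inside the margin.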